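The first thought on seeing the structures is of one open chain closing on itself into two rings: `COC(=O)C[C:7](/[CH:3]=[CH:4]/COC[CH:9]=[CH2:5])=[CH2:6]>>COC(=O)C[C:7]1=[CH:3][C@H:4]2COC[C@@H:9]2[CH2:5][CH2:6]1`. As drawn, from left to right, this step is an intramolecular Diels-Alder reaction. The chain holds a diene, the four carbons C6, C7, C3 and C4, with a methylene bearing the methyl ester on C7. It also holds a terminal alkene, C9-C5, at the end of an allyl ether arm. One methylene, the ether oxygen and a second methylene link C4 to C9. C6 and C5 are both methylene ends. Two bonds form, C4-C9 and C6-C5. C4-C3, C7-C6 and C9-C5 each drop to a single bond, and C3-C7 rises to a double bond. The product carries a six-membered carbocycle fused to a five-membered ring that contains the ether oxygen. In the product the ester-bearing methylene still stands on C7, and C7 is a ring carbon.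

From these structures alone, the forecaster reasoned that the alkene was plain and that the diene carried only a weakly perturbing substituent. No strong electronic bias would help the step. The forecaster assumed that the tether would matter more than any electronic effect. The short tether would have to bend to reach the bicyclic geometry, and that cost should add to the barrier. The barrier should therefore owe its height to this bending and to the absence of activating groups. The tether should hold C4 and C9 close together, so the forecaster expected C4-C9 to be the shorter new bond. C6-C5 would join two unsubstituted carbons lying apart in the reactant, and it should stay the longer of the two. The forecaster pictured partial bonds still longer than single bonds and a diene only partly rehybridized. The forecaster concluded that the transition state would be central on the path.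

The calculation locates the saddle point of this step with a single imaginary frequency of 459i cm-1. At the saddle point the ring fusion is trans. C4-C9 makes up 41% of the stretching of the two forming bonds in the imaginary mode, and C6-C5 makes up 59% of the stretching of the two forming bonds in the imaginary mode. The path ends with a C4-C9 distance of 1.53 Å at the product end of the path, and the saddle point has a C4-C9 distance of 2.20 Å at the transition state. The forecast of 2.20 Å for C4-C9 proved exactly right, which counts as a hit. The other new bond ends the path with a C6-C5 distance of 1.54 Å at the product end of the path, and the saddle point has a C6-C5 distance of 2.29 Å at the transition state. The forecast of 2.40 Å for C6-C5 proved 0.11 Å too long, which counts as a hit. C4-C9 at the transition state, 2.20 Å, is shorter than C6-C5, 2.29 Å.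

Bond orders carry the next question, and the charges are IAO charges and the bond orders are of Wiberg's kind, in the IAO basis, at B3LYP-D3(BJ)/def2-SVP. The two new bonds stand at a C4-C9 bond order of 0.33 at the transition state and a C6-C5 bond order of 0.36. Inside the diene unit the saddle point shows a C3-C7 bond order of 1.33, a C4-C3 bond order of 1.50 and a C7-C6 bond order of 1.50. The alkene stands at a C9-C5 bond order of 1.53. C4-C9 has covered 34% of the way to its product bond order, and C6-C5 has covered 36% of the way to its product bond order. On average the two forming bonds stand at 35% of their change in bond order. The blind forecast that the transition state would be central does not hold: the saddle point is early. At the transition state, C6-C5 and C4-C9 are about equally far along. Along the path the bonds change in one stage, and along the path C6-C5 and C4-C9 change together.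

Now the energies. Here the level is ωB97M-V/def2-TZVP//B3LYP-D3(BJ)/def2-SVP in the gas phase, energies are told in electronic energy and a barrier is measured from the reactant at its lowest located minimum, save where something else is named. Across the whole step, the calculation yields a -38.2 kcal/mol reaction energy in electronic energy between the reactant and the product, each at its lowest located minimum at ωB97M-V/def2-TZVP//B3LYP-D3(BJ)/def2-SVP in the gas phase. The climb to the saddle point comes out as a barrier of 25.2 kcal/mol in electronic energy above the reactant at its lowest located minimum at ωB97M-V/def2-TZVP//B3LYP-D3(BJ)/def2-SVP in the gas phase. The blind forecast of 27.0 kcal/mol for the barrier in electronic energy above the reactant at its lowest located minimum at ωB97M-V/def2-TZVP//B3LYP-D3(BJ)/def2-SVP in the gas phase proved 1.8 kcal/mol too high, which counts as a hit.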